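Notes to self, read from the drawing. In the first partner, `C=CC[N+:1](=[CH2:7])[O-:6]`, N1 carries the formal positive charge and an allyl group, O6 carries the formal negative charge, and C7 is a bare methylene end. In the second partner, `CN(C)/[CH:5]=[CH:2]/C#N`, C5 bears the dimethylamino group and C2 bears the cyano group, with a double bond between them. The whole step as drawn is `C=CC[N+:1](=[CH2:7])[O-:6].CN(C)/[CH:5]=[CH:2]/C#N>>C=CC[N:1]1[CH2:7][C@@H:2](C#N)[C@H:5](N(C)C)[O:6]1`.

As drawn, from left to right, this step is a 1,3-dipolar cycloaddition of a nitrone to an alkene.

C7-C2 and O6-C5 are the new bonds, while C2-C5 drops to a single bond and C7-N1 drops to a single bond. The product ring holds five atoms: N1, C7, C2, C5 and O6. The allyl group comes through as drawn.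

How high should the climb be, from the structures alone? The forecaster reasoned that a dipole with nothing on C7 should be reactive. It reasoned that the dimethylamino group would push electron density onto C2 and that the cyano group would pull it back. The forecaster judged that joining C7 to C2 and O6 to C5 would suit that polarization. It expected the lost conjugation between the two groups to push the barrier up against a simple alkene.

And the overall energy? The forecaster reasoned that trading a carbon-carbon pi bond and the nitrone pi system for two new sigma bonds should release energy. It expected the lost conjugation and the new ring to trim that release.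

Now the calculation. The setting, unless another is named: electronic energy, ωB97M-V/def2-TZVP//B3LYP-D3(BJ)/def2-SVP, the gas phase, with a barrier measured from the separated molecules. The exo saddle point, where the reacting atoms form a ring of five, has a barrier of 12.1 kcal/mol above the separated molecules, in electronic energy at ωB97M-V/def2-TZVP//B3LYP-D3(BJ)/def2-SVP in the gas phase. The blind forecast of 12.0 kcal/mol for the barrier in electronic energy above the separated molecules at ωB97M-V/def2-TZVP//B3LYP-D3(BJ)/def2-SVP in the gas phase turned out 0.1 kcal/mol too low, which counts as a hit.

Starting from the complex that the two partners form, the same saddle point shows a barrier of 23.7 kcal/mol above the complex of the two partners, in electronic energy at ωB97M-V/def2-TZVP//B3LYP-D3(BJ)/def2-SVP in the gas phase. The gap between the two zeros can also be read at the level of the geometries. Counted from the complex of the two partners the barrier in electronic energy at B3LYP-D3(BJ)/def2-SVP in the gas phase is 15.4 kcal/mol higher than counted from the separated molecules. Keep basis-set superposition in mind: with a double-zeta basis, partners that sit close use each other's basis functions, so the complex and the saddle point both come out a few kcal/mol too low relative to the separated molecules.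

Next comes the level of theory, on unchanged geometries. The barrier in electronic energy above the separated molecules in the gas phase, always with the saddle point and the minima on both sides as optimised at B3LYP-D3(BJ)/def2-SVP, comes to 7.6 kcal/mol at B3LYP-D3(BJ)/def2-SVP, 6.6 kcal/mol at B3LYP-D3(BJ)/6-31G(d), 11.6 kcal/mol at M06-2X/6-311+G(d,p), 8.8 kcal/mol at M06-2X/6-31G(d) and 12.1 kcal/mol at ωB97M-V/def2-TZVP. Now the shifts, one at a time: from B3LYP-D3(BJ)/def2-SVP to B3LYP-D3(BJ)/6-31G(d)//B3LYP-D3(BJ)/def2-SVP the barrier, counted from the separated molecules, moves by 1.0 kcal/mol: the two values count as about the same; both barriers are in electronic energy in the gas phase. Next, from B3LYP-D3(BJ)/def2-SVP to M06-2X/6-31G(d)//B3LYP-D3(BJ)/def2-SVP the barrier, counted from the separated molecules, rises by 1.2 kcal/mol; both barriers are in electronic energy in the gas phase. Last, from B3LYP-D3(BJ)/def2-SVP to M06-2X/6-311+G(d,p)//B3LYP-D3(BJ)/def2-SVP the barrier, counted from the separated molecules, rises by 4.0 kcal/mol; both barriers are in electronic energy in the gas phase.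

Where does the step lead? The step delivers a reaction energy that comes to -28.3 kcal/mol between the separate, relaxed molecules of the two sides, in electronic energy at ωB97M-V/def2-TZVP//B3LYP-D3(BJ)/def2-SVP in the gas phase. The blind forecast of -30.0 kcal/mol for the reaction energy in electronic energy between the separate, relaxed molecules of the two sides at ωB97M-V/def2-TZVP//B3LYP-D3(BJ)/def2-SVP in the gas phase turned out 1.7 kcal/mol too low, which counts as a hit. The path has a reaction energy that comes to -15.6 kcal/mol between the minima at the two ends of the path, in electronic energy at ωB97M-V/def2-TZVP//B3LYP-D3(BJ)/def2-SVP in the gas phase. The geometry's own level shows a reaction energy that comes to -5.1 kcal/mol between the minima at the two ends of the path, in electronic energy at B3LYP-D3(BJ)/def2-SVP in the gas phase.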